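Student: Given `O=C1CC[N+:9](=[CH2:3])[N-:1]1.CC(C)(C)[C:5]#[CH:4]>>CC(C)(C)[C:5]1=[CH:4][CH2:3][N:9]2CCC(=O)[N:1]21`, how much of this step can one work out from the structures alone?

Tutor: Let us go slowly, starting where the forecaster started. On seeing these structures, the forecaster thought that the methylene carbon C3 was the most reactive end of the dipole and that it should meet the unsubstituted alkyne carbon C4 readily.

The step drawn here, read from left to right, is a 1,3-dipolar cycloaddition of an azomethine imine to an alkyne.

Partner A is `[CH2:3]=[N+:9]1CCC(=O)[N-:1]1`, which bears N1, C3 and N9, and partner B is `[CH:4]#[C:5]C(C)(C)C`, which bears C4 and C5.

Now read the drawing with me. Two bonds form, C3-C4 and N1-C5. C3-N9 drops to a single bond, and C4-C5 is drawn triple on the left and double on the right. The drawn product has two five-membered rings that share a nitrogen-nitrogen bond.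

Back to the forecaster. It reasoned that the tert-butyl group on C5 would push N1-C5 outward. It also argued that the lone pair of N1 was delocalised into the ring carbonyl, and that this should push N1-C5 out further still. The forecaster judged that C3-C4 should be the shorter of the two forming bonds at the transition state. It reasoned that two new sigma bonds and a stable fused ring would make the step strongly exothermic, and that this should place the transition state early. The forecaster assumed that the alkyne was not electronically activated and that the tert-butyl group would add cost at C5, so the barrier should sit above the range of activated partners.

Now let us turn to the calculation, beginning with the geometry. The optimised saddle point has a single imaginary frequency of 374i cm-1. The path runs in one stage.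

Take the carbon end of the new ring, where the computed structure has C3-C4 measuring 2.10 Å at the transition state. The forecast of 2.20 Å for C3-C4 proved 0.10 Å too long, which counts as a hit. The nitrogen end of the ring has N1-C5 measuring 2.53 Å. The forecast of 2.55 Å for N1-C5 proved 0.02 Å too long, which counts as a hit. For scale, the finished ring has C3-C4 measuring 1.51 Å at the product end of the path and N1-C5 measuring 1.41 Å.

A word on terms is needed at this point: the bond orders are of Wiberg's kind, in the IAO basis and the charges are IAO charges, at B3LYP-D3(BJ)/def2-SVP. How far have the bonds come? The saddle point carries C3-C4 with a bond order of 0.38 at the transition state and N1-C5 with a bond order of 0.19, while the bonds of the old dipole and the old alkyne appear as C3-N9 with a bond order of 1.39 and C4-C5 with a bond order of 2.51. Put as progress, C3-C4 has covered 37% of the way to its product bond order, and N1-C5 has covered 18% of the way to its product bond order. Along the path N1-C5 lags behind C3-C4. Across the pair, the two forming bonds have made 27% of their change in bond order on average at the transition state, and the calculation gives a synchronicity of 0.66 at the transition state. The blind forecast that the transition state would be early holds: this is an early transition state.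

What about the frontier orbitals? The gap from the HOMO of partner B to the LUMO of partner A at B3LYP-D3(BJ)/def2-SVP, 5.6 eV, is smaller than the gap from the HOMO of partner A to the LUMO of partner B at B3LYP-D3(BJ)/def2-SVP, 7.6 eV.

Energies are the last topic, and they need their convention. Unless something else is named, barriers are counted from the separated molecules and given in electronic energy, in the gas phase, at ωB97M-V/def2-TZVP//B3LYP-D3(BJ)/def2-SVP. Across the whole step, the calculation has a -59.5 kcal/mol reaction energy in electronic energy between the separate, relaxed molecules of the two sides at ωB97M-V/def2-TZVP//B3LYP-D3(BJ)/def2-SVP in the gas phase.

Splitting the climb into its parts, the 10.6 kcal/mol of electronic energy to distort partner A, the 11.5 kcal/mol of electronic energy to distort partner B and the electronic interaction energy of -18.3 kcal/mol between them add up to the barrier of 3.8 kcal/mol in electronic energy above the separated molecules at B3LYP-D3(BJ)/def2-SVP in the gas phase.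

The headline figure for the step is a 9.6 kcal/mol barrier in electronic energy above the separated molecules at ωB97M-V/def2-TZVP//B3LYP-D3(BJ)/def2-SVP in the gas phase. The blind forecast of 19.0 kcal/mol for the barrier in electronic energy above the separated molecules at ωB97M-V/def2-TZVP//B3LYP-D3(BJ)/def2-SVP in the gas phase proved 9.4 kcal/mol too high.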